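Student: In `C/[N:1]=[CH:8]/[C:5](C(F)(F)F)=[CH:9]\[O:4][SiH:3](C)C>>C[N:1](/[CH:8]=[C:5](/C(F)(F)F)[CH:9]=[O:4])[SiH:3](C)C`, which bonds change, and what happens to the barrier of this step between two kinds of calculation?

Tutor: Begin with the groups at the reacting atoms of the reactant `C/[N:1]=[CH:8]/[C:5](=[CH:9]\[O:4][SiH:3](C)C)C(F)(F)F`. Si3 bears a hydrogen and two methyl groups and is bonded to O4, while N1 carries a methyl group and a double bond to C8. The step drawn here, read from left to right, is a 1,5-shift of a silyl group from oxygen to nitrogen. Three carbons lie between O4 and N1: C9 bears a hydrogen and is bonded to O4, C5 bears the trifluoromethyl group and a double bond to C9, and C8 bears a hydrogen and is bonded to C5. N1-Si3 forms and O4-Si3 breaks in the same step. As drawn, N1-C8 drops to a single bond, C8-C5 rises to a double bond, C5-C9 drops to a single bond, and C9-O4 rises to a double bond. In the product `C[N:1](/[CH:8]=[C:5](\[CH:9]=[O:4])C(F)(F)F)[SiH:3](C)C`, N1 now bears the silyl group beside its methyl group and C8, and C9 is an aldehyde carbon. Barriers from the reactant at its lowest located minimum, in electronic energy, in the gas phase, on geometries optimised at B3LYP-D3(BJ)/def2-SVP. Between B3LYP/def2-SVP and B3LYP-D3(BJ)/def2-SVP this step's barrier moves by -0.9 kcal/mol: from 4.7 kcal/mol to 3.8 kcal/mol. Of its class 64 steps are computed alike: for them that move has a median of -1.5 kcal/mol, and eight of ten lie between -4.2 kcal/mol and -0.7 kcal/mol: this step lies inside that span. The class's median move, -1.5 kcal/mol, is smaller than the allowance, so it is the allowance that counts; what carries over to a next step computed alike is the barrier at B3LYP/def2-SVP plus the class's median, with an allowance of 2.7 kcal/mol, as an estimate of the barrier at B3LYP-D3(BJ)/def2-SVP: it held in eight of ten or more of these steps. This step's own barriers, 4.7 kcal/mol at B3LYP/def2-SVP and 3.8 kcal/mol at B3LYP-D3(BJ)/def2-SVP, differ by 0.9 kcal/mol; adding the median gives 3.2 kcal/mol and leaves 0.6 kcal/mol: within the allowance. This step is one of the 64 steps counted.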